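In `C[C:1](=O)[NH:8][CH2:4]C` the carbonyl carbon C1 carries a methyl group and an oxygen and is bonded to the nitrogen N8. N8 bears one hydrogen and the carbon C4. C4 in turn carries a methyl group and the hydrogen H4. The products are `[H]/[N:8]=[CH:4]\C` and `C[CH:1]=O`.

Which bonds have to change? C1-H4 forms, while C4-H4 breaks and N8-C1 breaks. C4-N8, drawn single in the reactant, rises to a double bond in the imine. The reacting atoms C1, N8, C4 and H4 form a ring of four atoms at the transition state.

What would one expect from the structures alone? The forecaster reasoned that H4 could not reach C1 while the amide bond was intact. It reasoned that N8-C1 should therefore stretch a great deal, and that the acyl carbon would then take H4 from C4. The forecaster pictured H4 sitting between C4 and C1, with the new bond to C1 expected to be only partly made. It concluded that the cleavage of N8-C1 should be further along at the saddle point than the formation of C1-H4. For the barrier, the forecaster argued that a four-membered ring coupling a hydrogen shift to the cleavage of a sigma bond should cost a great deal, and it expected a pure functional with a small basis to bring the value down a little.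

The data set of Grambow, Pattanaik and Green reports no path followed down from this saddle point; it checked that the motion of the imaginary mode fits the bonds that change. The saddle point and the energies at B97-D3/def2-mSVP are the set's: electronic energies in the gas phase, each side as the set optimised it, the molecules of a side together as one complex. Ours, at B3LYP-D3(BJ)/def2-SVP on the set's geometries, are the bond orders (Wiberg, IAO basis), the IAO charges and any energy named at that level.

How long are the changing bonds at the saddle point? The optimised structure has lengths of 1.33 Å for C1-H4 and 1.53 Å for C4-H4 and 1.81 Å for N8-C1 at the transition state. For the amide bond, the forecast of 2.10 Å for N8-C1 is 0.29 Å longer than the calculated value. The forecast of 1.55 Å for C1-H4 is 0.22 Å longer than the calculated value.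

How far has each bond come? In terms of bond order, N8-C1 stands at 57% of its change in bond order, and C1-H4 stands at 55% of its change in bond order. The bond to hydrogen on C4 has its own share: C4-H4 stands at 67% of its change in bond order. Setting the amide bond beside the new bond: the blind forecast that N8-C1 would be further along than C1-H4 at the transition state does not hold: at the transition state, N8-C1 and C1-H4 are about equally far along.

Where does the saddle point stand between the two sides? The three forming and breaking bonds have made 59% of their change in bond order on average at the transition state, and the saddle point is central.

How high is the barrier? The calculation finds a barrier above the reactant that comes to 80.9 kcal/mol. On this energy, the blind forecast of 84.0 kcal/mol for the barrier lies 3.1 kcal/mol over the calculated value.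

How do the two sides compare? The step comes with a 32.0 kcal/mol reaction energy. The way back has a 48.9 kcal/mol reverse barrier above the products' complex.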